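`c1ccc([C:2]([CH:4]=[C:8]=[O:5])=[O:1])cc1.CS[C:10]#[CH:7]>>CS[c:10]1[o:1][c:2](-c2ccccc2)[cH:4][c:8](=[O:5])[cH:7]1`

`C[C:2](=[O:1])[CH:4]=[C:8]=[O:5].CS[C:10]#[CH:7]>>CS[c:10]1[o:1][c:2](C)[cH:4][c:8](=[O:5])[cH:7]1`

Taken from left to right as drawn, the one reaction is a [4+2] cycloaddition of an alpha-oxoketene with an alkyne to a 4H-pyran-4-one and so is the other.

Note to self: one swap separates the two drawings, a phenyl group on C2 in the phenyl member and a methyl group on C2 in the methyl member. Left-hand side, both members: two molecules. One is the alpha-oxoketene, with O1 double-bonded to C2, C2 singly bonded to C4, C4 double-bonded to C8, and C8 double-bonded to O5. The other is the alkyne, with C10 triple-bonded to C7 and a methylthio group on C10. Right-hand side, both members: one molecule, the ring product named in the class. Two bonds are new in it: O1-C10 and C8-C7. The new ring has six members. Written with localised bonds, O1-C2 drops to a single bond, C4-C8 drops to a single bond, and C2-C4 rises to a double bond. The triple bond C10-C7 is gone, and a double bond stands between those two atoms. Now the swapped group. On the left it sits on C2, the carbon of the carbonyl with O1, bonded to C4. On the right it sits on C2 again, a ring carbon between O1 and C4. So it stands on an atom whose bonds change, though neither new bond ends at C2; O1, next to C2, carries one of them.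

Right-hand side less left-hand side, taken between the separate, relaxed molecules of the two sides: that is either member's reaction energy; reactants and products keep the structures optimised at B3LYP-D3(BJ)/def2-SVP, at whichever level their energy is computed; reaction energies are ranked with their signs, the more negative being the lower, and not ranked at 1.0 kcal/mol or less apart; the four reaction energies are electronic energies, computed for the gas phase.

The reaction energies at B3LYP/def2-SVP are -56.0 kcal/mol (the phenyl member) and -57.3 kcal/mol (the methyl member), so that the methyl member lies 1.3 kcal/mol lower.

At B3LYP-D3(BJ)/def2-SVP the phenyl member shows a reaction energy of -63.2 kcal/mol, the methyl member one of -63.6 kcal/mol; with a difference of 0.4 kcal/mol no lower member is named.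

The difference, the methyl member's reaction energy less the phenyl member's, is what a formal exchange would cost or give: the methyl member's reaction forwards together with the phenyl member's backwards.

Putting B3LYP-D3(BJ)/def2-SVP in place of B3LYP/def2-SVP shifts the phenyl member's reaction energy by -7.2 kcal/mol and the methyl member's by -6.3 kcal/mol; with its sign, the difference is -1.3 kcal/mol before and -0.4 kcal/mol after the change, 0.9 kcal/mol apart.

From 229 reactions of this class 333 pairs were formed and counted: 0.3 kcal/mol is the median size of a difference's change, 6.0 kcal/mol that of a reaction energy's shift; in eight pairs out of ten the change is 0.9 kcal/mol or less; a lower member is named at B3LYP/def2-SVP in 228 pairs; at B3LYP-D3(BJ)/def2-SVP that member stays lower in 212, gives way in none, and the call is too close in 16; this pair was itself counted.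

If a further pair from the class is to be judged, estimate the difference at B3LYP-D3(BJ)/def2-SVP by the one at B3LYP/def2-SVP; eight times out of ten the two lie within 0.9 kcal/mol; of the 228 ranked pairs the ranking survives in 212; the 0.3 kcal/mol of a difference compares with 6.0 kcal/mol for a reaction energy on its own: at least double; the counts compare one setting with the other and give no verdict on either level.

Carried over unchanged, this pair's difference would be off by 0.9 kcal/mol, within the 0.9 kcal/mol allowed; at B3LYP/def2-SVP the lower reaction energy belongs to the methyl member; at B3LYP-D3(BJ)/def2-SVP the call is too close.

How often such an estimate holds was counted on some computed cases of the class; for further cases it may hold less often.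

On the same geometries the more reliable ωB97M-V/def2-TZVP gives reaction energies of -56.2 kcal/mol for the phenyl member and -56.8 kcal/mol for the methyl member.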